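The bonds to be made and broken are read from the step as drawn: `C[C:1](=[CH2:6])[CH-:4][N+:3](c1cccc(C#N)c1)=[CH2:7]>>C[C:1]1=[CH:4][N:3](c2cccc(C#N)c2)[CH2:7][CH2:6]1`. The step drawn here, read from left to right, is a 1,5-electrocyclisation of a C-vinyl azomethine ylide. The left side is an open-chain ylide with a formal positive charge on N3 and a formal negative charge on C4. N3 is doubly bonded to the methylene carbon C7, and C4, which carries one hydrogen, is joined to C1. C1 bears a methyl group and is doubly bonded to the methylene carbon C6. N3 also carries an aryl ring with a cyano group in the meta position. The right side is a neutral five-membered ring made up of N3, C7, C6, C1 and C4. One bond is new on the product side: C7-C6, which joins the two methylene ends. No bond is gone outright. N3-C7 drops to a single bond, C1-C6 drops to a single bond, and C4-C1 rises to a double bond. In the product, N3 has single bonds to C4, to C7 and to the aryl ring. One set of geometries, optimised at B3LYP-D3(BJ)/def2-SVP, serves both levels; electronic energies in the gas phase are used throughout; each reaction energy is taken between the reactant and the product, each at its lowest located minimum. This step's reaction energy reads -49.8 kcal/mol at M06-2X/def2-TZVP and -51.8 kcal/mol at ωB97M-V/def2-TZVP, a shift of -2.0 kcal/mol. Over 124 counted steps of this class, the same change of level shifts the reaction energy by -3.5 kcal/mol in the median, by -4.4 kcal/mol to -2.1 kcal/mol in eight of ten; among those counted, this step lies over that span. For a further step in this class, its reaction energy at M06-2X/def2-TZVP less 3.5 kcal/mol stands for the one at ωB97M-V/def2-TZVP, give or take 1.4 kcal/mol (how far that span reaches from its median); it is the shift's spread that the margin measures: how near either level comes to the true value is another matter. This step by the rule: -49.8 kcal/mol less 3.5 kcal/mol comes to -53.3 kcal/mol, against -51.8 kcal/mol at ωB97M-V/def2-TZVP; the difference, 1.5 kcal/mol, is outside the margin.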